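`COC(=O)[C:5]1=[C:6](C(F)(F)F)[CH2:7][S:9](=O)(=O)[CH2:4]1>>COC(=O)[C:5]([C:6](C(F)(F)F)=[CH2:7])=[CH2:4].O=[S:9]=O`

`COc1ccc([C:5]2=[C:6](C(F)(F)F)[CH2:7][S:9](=O)(=O)[CH2:4]2)cc1>>COc1ccc([C:5]([C:6](C(F)(F)F)=[CH2:7])=[CH2:4])cc1.O=[S:9]=O`

As drawn, from left to right, either reaction is a cheletropic loss of sulfur dioxide from a 3-sulfolene to a diene.

The single change between the two structures is the group on C5: the methoxycarbonyl member carries an ester group there, joined to C5 through its carbonyl carbon, and the 4-methoxyphenyl member carries a benzene ring, joined to C5 through the ring carbon opposite the one that bears the methoxy group. Everything else in the two reactants is identical. Each reactant is a five-membered cyclic sulfone whose ring holds one carbon-carbon double bond and one sulfur atom with two oxygen atoms. Within the ring, S9 is bonded to the methylene carbons C4 and C7, C4 is bonded to C5, C7 is bonded to C6, and C5 and C6 share the double bond; C6 bears a trifluoromethyl group in both members. In both reactions C7-S9 and C4-S9 break, and no new bond forms between atoms that were unbonded. C7-C6 rises to a double bond, C5-C4 rises to a double bond, and C6-C5 drops to a single bond. C5 has no bond to sulfur: it stands next to C4, an atom that loses its bond to S9, and the bond from C5 to the changed group is drawn single on both sides. The products are sulfur dioxide, made up of S9 and its two oxygen atoms, and an open-chain diene with C4 and C7 as its methylene ends.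

At 1.0 kcal/mol or less a gap counts as too close to call; a barrier means, for both members, the height above the reactant at its lowest located minimum; all barriers here come from one level, B3LYP-D3(BJ)/def2-SVP, in the gas phase; the geometries come from B3LYP-D3(BJ)/def2-SVP for both kinds of energy, the harmonic frequencies from the same level; the free energies are for 298.15 K, each molecule taken as an ideal gas at 1 atm.

In electronic energy the calculation gives 19.7 kcal/mol for the methoxycarbonyl member and 20.9 kcal/mol for the 4-methoxyphenyl member: the methoxycarbonyl member has the lower barrier, by 1.2 kcal/mol.

The barriers in free energy are 17.5 kcal/mol for the methoxycarbonyl member and 18.5 kcal/mol for the 4-methoxyphenyl member; with 1.0 kcal/mol between the two, the barriers are too close to call.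

The methoxycarbonyl member's barrier moves by -2.2 kcal/mol from electronic energy to free energy, the 4-methoxyphenyl member's by -2.4 kcal/mol; the gap between the two, counted as the 4-methoxyphenyl member's barrier less the methoxycarbonyl member's, changes from +1.2 kcal/mol to +1.0 kcal/mol, by 0.2 kcal/mol.

Among 438 counted pairs that 294 reactions of the class form, a gap moves by 0.5 kcal/mol in the median where a barrier moves by 2.5 kcal/mol (sizes alone), and by 1.2 kcal/mol or less in eight pairs of ten; of the 266 pairs whose gap is called in electronic energy, the order in free energy is the same in 220, the reverse in none and too close to call in 46; the count takes in this pair too.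

Should a further pair of this class come up, the gap in electronic energy carries over to free energy as it is, within 1.2 kcal/mol in eight cases of ten; a barrier by itself moves by 2.5 kcal/mol in the median, at least twice as far as a gap (0.5 kcal/mol); the 1.2 kcal/mol comes from the spread of the gaps' moves and says nothing of the error of the harmonic treatment.

The gap of this pair moves by 0.2 kcal/mol, which lies within the 1.2 kcal/mol that covers eight cases of ten; the methoxycarbonyl member has the lower barrier in electronic energy; in free energy the two are too close to call.

How often such an estimate holds was counted on some computed cases of the class; for further cases it may hold less often.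

Outside that comparison, on the same geometries, the more reliable ωB97M-V/def2-TZVP gives electronic barriers of 33.2 kcal/mol for the methoxycarbonyl member and 35.3 kcal/mol for the 4-methoxyphenyl member.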